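The bonds to make in `C1CO[B:4]([CH2:8][CH:2]=[CH2:5])O1.FC(F)[CH:7]=[O:1]>>FC(F)[C@H:7]([CH2:5][CH:2]=[CH2:8])[O:1][B:4]1OCCO1` are C5-C7 and B4-O1, and the bond to break is C8-B4. As drawn, from left to right, this step is an allylboration of an aldehyde.

The boron partner, `C1CO[B:4]([CH2:8][CH:2]=[CH2:5])O1`, is a five-membered ring of B4, two oxygens and two methylene carbons. Outside that ring, B4 carries a chain of three carbons: the methylene C8 is bonded to B4, C2 bears one hydrogen, and the terminal methylene C5 is joined to C2 by the double bond. The chain carries nothing but hydrogens on C8, C2 and C5. The aldehyde, `FC(F)[CH:7]=[O:1]`, has its double bond between C7 and O1. C7 bears one hydrogen and a difluoromethyl group, a carbon with two fluorines and one hydrogen.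

So the chain is attached to boron at one end and has to reach the aldehyde carbon with its other end: C5, the carbon remote from boron, bonds to C7, while C8 leaves B4. O1 takes the place of C8 on boron. Three further bonds change in the same step: C5-C2 drops to a single bond, C2-C8 rises to a double bond, and O1-C7 drops to a single bond. At the saddle point, the six atoms B4, O1, C7, C5, C2 and C8 form a ring, in the shape of a chair.

The product, `FC(F)[C@H:7]([CH2:5][CH:2]=[CH2:8])[O:1][B:4]1OCCO1`, has one new carbon-carbon bond and one new boron-oxygen bond. C7 now bears hydrogen, the difluoromethyl group, O1 and C5, and it is drawn with one configuration. B4 bears O1 and keeps its five-membered ring.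

Barriers from the complex of the two partners, in electronic energy, in the gas phase, on geometries optimised at B3LYP-D3(BJ)/def2-SVP. At B3LYP-D3(BJ)/def2-SVP the saddle point lies 2.2 kcal/mol below the separated molecules and above the complex to which they first bind, 9.9 kcal/mol below them: the barriers here count from that complex. One caution: in a basis of this size each partner borrows the other's basis functions once the two are close, which lowers the complex and the transition state by a few kcal/mol against the separated molecules (basis-set superposition). From B3LYP-D3(BJ)/def2-SVP to ωB97M-V/def2-TZVP this step's barrier goes from 7.7 kcal/mol to 10.0 kcal/mol: by +2.3 kcal/mol. The class's own record, 112 steps computed alike: a median move of +3.5 kcal/mol, eight of ten from +2.6 kcal/mol to +4.8 kcal/mol: this step lies under the lower end of that span. Add the class's median to a barrier at B3LYP-D3(BJ)/def2-SVP: in eight of ten or more of these steps the sum lay within 1.3 kcal/mol of the barrier at ωB97M-V/def2-TZVP; on a next step of the class allow for as much. This step's own sum, 11.2 kcal/mol, misses its barrier at ωB97M-V/def2-TZVP by 1.2 kcal/mol: within the allowance; the allowance is the longer of the span's two sides, so a step beyond the span's nearer end can still lie within the allowance; with nothing added the two barriers lie 2.3 kcal/mol apart; this step is one of the 112 steps counted.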